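What has to be made and what has to be broken in `O=[S@:4](c1cccc(Cl)c1)[O:3][CH2:5][CH:7]=[CH2:2]>>O=[S@@:4](c1cccc(Cl)c1)([CH2:2][CH:7]=[CH2:5])=[O:3]`?

Compare the labels on the two sides: C2-S4 forms, and C5-O3 breaks. The step drawn here, read from left to right, is a [2,3] rearrangement of an allyl sulfinate to an allyl sulfone. The reactant, `[CH2:2]=[CH:7][CH2:5][O:3][S@:4](=O)c1cccc(Cl)c1`, is the allyl sulfinate: S4 carries a doubly bonded oxygen, a benzene ring with a chlorine meta to the sulfur, and O3, which links it by a single bond to the allyl chain. That chain runs from C5, a methylene carbon, through C7, which bears one hydrogen, to C2, a terminal methylene carbon, with the carbon-carbon double bond between C7 and C2. The product, `[CH2:5]=[CH:7][CH2:2][S:4](=O)(=[O:3])c1cccc(Cl)c1`, is the allyl sulfone: S4 carries two doubly bonded oxygens, one of them O3, the chlorinated ring, and C2. The chain is bound to sulfur through its other end: C2 is the methylene carbon on S4, C7 bears one hydrogen, and C5 is the terminal methylene carbon. In the chain, C2-C7 drops to a single bond and C7-C5 rises to a double bond. O3-S4 rises to a double bond, and sulfur is the sole neighbour of O3 on the product side. At the transition state the reacting atoms form a ring of five atoms: S4, O3, C5, C7 and C2.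

Each reaction energy is taken between the reactant and the product, each at its lowest located minimum; the comparison is of electronic energies in the gas phase; the geometries come from B3LYP-D3(BJ)/def2-SVP and stay the same at both levels. The reaction energy of this step is -7.5 kcal/mol at M06-2X/def2-TZVP, -9.7 kcal/mol at ωB97M-V/def2-TZVP: the reaction energy shifts by -2.2 kcal/mol. Among the 97 steps counted for this class, shifts run from -2.4 kcal/mol to -1.8 kcal/mol in eight cases of ten, with a median of -2.1 kcal/mol; this step, one of those counted, lies inside that span. With a further step of this class in hand, the estimate of the reaction energy at ωB97M-V/def2-TZVP is the value at M06-2X/def2-TZVP less 2.1 kcal/mol, give or take 0.3 kcal/mol, as far as that span reaches from the median; such a margin covers the move from one level to the other and says nothing of the error left at the second. On this step: -7.5 kcal/mol less 2.1 kcal/mol gives -9.6 kcal/mol, where ωB97M-V/def2-TZVP gives -9.7 kcal/mol; the difference, 0.1 kcal/mol, is inside the margin.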